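Bonds to make and break in `COc1ccc([N+:8]([BH3-:4])=[CH2:9])cc1>>COc1ccc([N:8]([BH2:4])[CH3:9])cc1`: H4-C9 forms and B4-H4 breaks, with H4 going from boron over to the methylene carbon, and C9-N8 drops to a single bond in the same step. Now the reactant. It is one neutral molecule with a formal plus charge on N8 and a formal minus charge on B4. N8 has three neighbours: the boron B4, the carbon C9 through a double bond, and a benzene ring. B4 carries three hydrogens, H4 being one of them, and its only other neighbour is N8. C9 is a methylene end with two hydrogens. The benzene ring has a methoxy group on the carbon para to N8, and the ring carbons next to N8 carry no substituent. What is new in the product: C9 is a methyl group on N8, B4 bears two hydrogens, and the formal charges on N8 and B4 are gone.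

37 reactions that we have computed ourselves make up a card (a summary in numbers, counted over reactions of one class) of this reaction's class: each is, as drawn, a hydride shift from boron to carbon in the Lewis adduct of a borane and an imine; without exception they start from the adduct of borane or dimethylborane and an imine of formaldehyde, and have their barrier counted from that adduct, not from the free reactants. Energies are electronic energies at ωB97M-V/def2-TZVP//B3LYP-D3(BJ)/def2-SVP in the gas phase; a barrier counts from the minimum at the reactant end of the path. The barriers on the card centre on a median of 25.5 kcal/mol and, for eight of ten, stay between 22.3 kcal/mol and 27.5 kcal/mol. For a member left out, the estimate by the others' median lies 1.9 kcal/mol from its calculated barrier on the mean; it comes within two kcal/mol for 68% of the members. The estimate for this reaction is 25.4 kcal/mol: the median of the members beside it. Calculated, this reaction's barrier is 27.5 kcal/mol. That lies at the upper edge of the span of the card's middle eight tenths, within 0.1 kcal/mol of that end. The estimate came out 2.1 kcal/mol too low, a miss about as large as the card's mean error of 1.9 kcal/mol. At the saddle point, the card has H4-C9 between 1.89 Å and 2.07 Å in eight of ten reactions and estimates 1.95 Å; calculated: 1.98 Å; the card has B4-H4 between 1.25 Å and 1.27 Å in eight of ten reactions and estimates 1.26 Å; calculated: 1.26 Å.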